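How high is the barrier of this step, and what can a reader take from the drawing before any energy appears? `CN1C[C@@H]([C:3](c2ccc(Cl)cc2)=[O:4])[C@H](c2ccccc2F)C1.[MnH:5]<-1<-2(<-[C-]#[O+])(<-[P:6](C(C)C)(C(C)C)CC[NH:8]2CC[P:7]1(C(C)C)C(C)C)<-[C-]#[O+]>>CN1C[C@@H]([C@H:3](c2ccc(Cl)cc2)[O-:4])[C@H](c2ccccc2F)C1.[Mn+:5]<-1<-2(<-[C-]#[O+])(<-[C-]#[O+])<-[NH:8](CC[P:6]2(C(C)C)C(C)C)CC[P:7]1(C(C)C)C(C)C`. What happens here is the shift of a hydride from a pincer complex of manganese to a carbonyl group, as far as the ion pair. The carbonyl group here is a ketone, C3-O4, and C3 carries a chlorophenyl group on one side and a pyrrolidine ring on the other. That ring holds a methyl group on its nitrogen and, on the carbon next door to the one bonded to C3, a fluorophenyl group. A neural network potential named OrbMol v2 produced the geometries and energies. The metal comes next. The ligands of Mn5 at the start include two carbon monoxide ligands and an amine pincer with two diisopropylphosphino arms, and the remaining place on Mn5 is taken by H5. The pincer grips the metal through N8, P6 and P7, ethylene bridges join N8 to each phosphorus, and N8 carries H8. By the drawing, C3-H5 forms while Mn5-H5 breaks. In the final form the drawing puts a negative charge on O4 and a positive charge on Mn5, and C3 bears the former H5 as a new stereocentre.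

The drawing leaves some matters open. How far has H5 travelled at the top of the barrier? Does H5 keep any contact with Mn5 afterwards? Where does H8 end up, and do the two ions drift apart?

The geometry answers in turn. At the start the two molecules lie together as a single complex. No bond lengths are given for the start and the end, as too few were checked. At the top of the barrier C3-H5 measures 1.62 Å, and Mn5-H5 is 1.76 Å at the top of the barrier. O4-C3 is 1.24 Å at the top of the barrier. At the top of the barrier O4···H8 stands at 2.15 Å, while at the top of the barrier N8-H8 reads 1.02 Å. For the pincer, Mn5-N8 is 2.13 Å at the top of the barrier, and Mn5-P6 comes to 2.28 Å at the top of the barrier. Mn5-P7 is 2.31 Å at the top of the barrier. At the end H5 still bridges to Mn5, a contact that is not drawn. At the end H8 is still on N8 and holds O4, and the two ions lie together as a pair.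

Last come the energies. OrbMol v2 was fitted to ωB97M-V/def2-TZVPD, and a small network trained at that level on like steps corrected its electronic energies. The complex was treated as a singlet throughout. Barriers are counted from the starting form, as gas-phase electronic energy. The answer to the opening question is a climb of 11.3 kcal/mol to the saddle point. Only one starting conformer and arrangement of the partners was followed. The end lies 8.6 kcal/mol above the start. That leaves 2.7 kcal/mol for the reverse step. One barrier of the step, forward or back, is near the method's error. The electronic energies hold no zero-point energy, and a hydrogen moves in this step. This is one step of the cycle, from a complex taken as already formed.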